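The step as drawn is `CC(C)(C)[C@H:4]1[CH:3]=[CH:5][CH2:2]1>>CC(C)(C)/[CH:4]=[CH:3]/[CH:5]=[CH2:2]`. Start with what sits on the reacting carbons. The ring has four carbons and one substituent, a tert-butyl group. That group sits on C4, which also carries one hydrogen and is drawn with a defined configuration. The ring neighbours of C4 are C3 and C2. C3 is an alkene carbon with one hydrogen, and C2 is a methylene carbon with two hydrogens. C5, the other alkene carbon, carries one hydrogen and is joined to C2. So the tert-butyl group is the one group other than hydrogen on these four atoms, and it is attached directly to C4, next to both C3 and C2. The step drawn here, read from left to right, is an electrocyclic ring opening of a cyclobutene.

Now walk through the atoms from left to right. The ring carbons C4 and C2 are joined by a single bond, and C4-C2 breaks. That opens the ring, and the four carbons become a chain that runs C4, C3, C5, C2. No new bond between two atoms appears in the drawn structures. The remaining changes are changes of bond order. C4-C3 rises to a double bond. C5-C2 rises to a double bond. C3-C5 drops to a single bond. The one double bond of the ring has therefore given way to two double bonds in the open chain, and C3-C5 is the single bond that links them.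

The substituent stays where it was. The tert-butyl group is still on C4 in the product `[CH2:2]=[CH:5]/[CH:3]=[CH:4]/C(C)(C)C`, and C4 is now an alkene carbon that has kept its one hydrogen. The defined configuration at C4 is gone from the drawing, and in its place the double bond C4-C3 is drawn trans, with the tert-butyl group and C5 on opposite sides. C3 and C5 each keep their one hydrogen. C2 keeps its two hydrogens and is now the methylene end of the diene. Nothing enters or leaves, so reactant and product are isomers.

Counted from the minimum at the reactant end of the path, the energies are electronic, at B3LYP-D3(BJ)/def2-SVP in the gas phase; how far a bond has come is measured by the share made of its change in Wiberg bond order from end to end of the path. This step's barrier is 32.9 kcal/mol and its reaction energy -9.9 kcal/mol. The saddle point has C4-C2 at 2.16 Å (bond order 0.60). The breaking bond has come 43% of its way at the saddle point; the 210 steps of its class computed alike show a median of 45%, eight of ten between 41% and 49%: this step lies inside that span. These steps split at their median reaction energy, -9.5 kcal/mol: the more downhill half has its saddle points at a median of 46%, the other half at 43%: 3 points apart, the more downhill half the further along, but step by step no tie bears it out (a correlation of +0.08 between reaction energy and progress): in this class the two halves do not part clearly; this step is of the more downhill half. Beside two other classes computed alike, from the most downhill on, each with its median reaction energy and the median of how far the bonds have come at its saddle points: 405 steps of the kind a 1,3-dipolar cycloaddition of a sulfine (a thiocarbonyl oxide) to an alkyne: -57.5 kcal/mol, 30%; 209 steps of the kind a four-electron ring opening of a 2H-oxete: -27.6 kcal/mol, 48%; this step's own class, 210 steps: -9.5 kcal/mol, 45%. A next step of this step's class has 4 points to allow for around the class's median: eight of ten or more of its steps keep within that. At the more reliable ωB97M-V/def2-TZVP the median reaction energy for the 1,3-dipolar cycloaddition of a sulfine to an alkyne would be about -50 kcal/mol in place of -57.5 kcal/mol.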